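The reactant `C[c:5]1[n:7][c:4](O)[cH:9][nH]1` is a five-membered ring holding two nitrogen atoms. C5 carries a methyl group and lies between N7 and the nitrogen that bears a hydrogen. C4 carries a hydroxyl group and is bonded to N7 on one side and to C9 on the other. C9 holds a hydrogen and is the ring neighbour of the nitrogen with the N-H bond. In the product `CC12N=C(O)C1N2` the same atoms make up a bicyclic skeleton, written with labels as `C[c:5]1[nH][cH:9][c:4](O)[n:7]1>>C[C:5]12N[CH:9]1[C:4](O)=[N:7]2`. C5 and C9 stand across the ring from each other, each joined to the nitrogen with the hydrogen, and C5-C9 forms as a new bond. A three-membered ring of C5, C9 and that nitrogen thus closes, sharing its carbon-carbon edge with a four-membered ring of C5, C9, C4 and N7. In the drawn product C4-N7 is a double bond, while C4-C9 and C5-N7 are single bonds. The methyl group, the hydroxyl group and both hydrogens stay where they were.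

The saddle point and the minima on both sides of it were optimised at B3LYP-D3(BJ)/def2-SVP, and the two other levels are single points on those structures. How high is the barrier of this ring closure, and what does each of the other levels do to it? As a convention, energies are given in electronic energy at B3LYP-D3(BJ)/def2-SVP in the gas phase, unless something else is named, and a barrier is counted from the minimum at the reactant end of the path. The shifts come before the barriers, one level after another. For the single points with the triple-zeta basis set, in electronic energy in the gas phase, the change from B3LYP-D3(BJ)/def2-SVP to M06-2X/def2-TZVP//B3LYP-D3(BJ)/def2-SVP lowers the barrier, counted from the minimum at the reactant end of the path, by 4.6 kcal/mol. For the remaining level, in electronic energy in the gas phase, the change from B3LYP-D3(BJ)/def2-SVP to ωB97M-V/def2-TZVP//B3LYP-D3(BJ)/def2-SVP lowers the barrier, counted from the minimum at the reactant end of the path, by 6.1 kcal/mol. The barriers themselves stand in the same order of levels: keeping the structures of the saddle point and of the minima on both sides as B3LYP-D3(BJ)/def2-SVP gave them, the barrier in electronic energy above the minimum at the reactant end of the path in the gas phase is 95.0 kcal/mol at B3LYP-D3(BJ)/def2-SVP, 90.4 kcal/mol at M06-2X/def2-TZVP and 88.9 kcal/mol at ωB97M-V/def2-TZVP.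

What does the bicyclic product cost relative to the reactant ring? At the geometry's own level the calculation finds a reaction energy of 72.5 kcal/mol in electronic energy between the minima at the two ends of the path at B3LYP-D3(BJ)/def2-SVP in the gas phase. The next level yields a reaction energy of 66.3 kcal/mol in electronic energy between the minima at the two ends of the path at M06-2X/def2-TZVP//B3LYP-D3(BJ)/def2-SVP in the gas phase. The third comes to a reaction energy of 65.4 kcal/mol in electronic energy between the minima at the two ends of the path at ωB97M-V/def2-TZVP//B3LYP-D3(BJ)/def2-SVP in the gas phase.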